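How far along its path does the saddle point of the step `C[Si](C)(C)C/[C:6](=[N:3]\C)[C:1](C)=[N+:8]=[N-:5]>>C[Si](C)(C)C[c:6]1[n:3](C)[n:5][n:8][c:1]1C` lie, and where does that stand among the steps of its class?

The one new bond to be made is N3-N5, between the imine nitrogen N3 and the terminal diazo nitrogen N5. Nothing has to be broken outright: the atoms N3, C6, C1, N8 and N5 stay linked in that sequence, and N3-N5 closes the chain on itself. What has to change besides is the bonding along that chain: C6-C1, a single bond in the reactant, gains double-bond character, N3-C6 goes from the imine double bond to a bond of the ring, C1-N8 goes from a double bond to a bond of the ring, and N8-N5 goes from a bond of the diazo group to a bond of the ring.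

As drawn, from left to right, this step is a ring closure of an alpha-diazoimine to a 1,2,3-triazole.

The reactant `C/[N:3]=[C:6](\C[Si](C)(C)C)[C:1](C)=[N+:8]=[N-:5]` is that alpha-diazoimine: C6 is the imine carbon, double-bonded to N3, and its neighbour C1 is the diazo carbon, double-bonded to N8, which in turn is double-bonded to N5. As drawn, N8 carries the formal positive charge and N5 the formal negative charge. The product `C[c:1]1[n:8][n:5][n:3](C)[c:6]1C[Si](C)(C)C` is the triazole, a five-membered ring of three nitrogens and two carbons, and it carries no formal charge. Around that ring, N3 is bonded to N5, N5 to N8, N8 to C1, C1 to C6 and C6 back to N3.

Three of the chain atoms bear groups, and these groups stay in place from reactant to product. N3 bears a methyl group. C1 bears a methyl group as well. C6 bears a trimethylsilylmethyl group: a methylene carbon on C6, and on that methylene a silicon atom with three methyl groups. The silicon thus stands one carbon away from C6. N5 and N8 bear no group, in the reactant or in the product, and none of the five chain atoms bears a hydrogen. The step turns one molecule into one molecule, a single chain closing on itself with no partner.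

Energies are electronic, at B3LYP-D3(BJ)/def2-SVP in the gas phase, counted from the minimum at the reactant end of the path; how far a bond has come means the share made of its change in Wiberg bond order between the path's two ends. The step has a barrier of 5.0 kcal/mol and a reaction energy of -28.1 kcal/mol. The saddle point in numbers: N3-N5 2.37 Å (bond order 0.25). 16%: so far the forming bond has come at the saddle point; over 54 steps of the class, computed alike, the median is 20%, and the middle eight tenths run from 16% to 23%: this step lies at the lower edge of that span. These steps split at their median reaction energy, -22.4 kcal/mol: the more downhill half has its saddle points at a median of 19%, the other half at 21%: in this class the bonds have come less far at the saddle points of the more downhill steps; this step is of the more downhill half. Taken class by class, 87 classes computed alike: the classes' saddle points lie at a median of 27% in the third with the most downhill median reaction energies (-107.9 kcal/mol to -31.5 kcal/mol), 39% in the middle third, 51% in the third at the uphill end (-9.5 kcal/mol to +39.7 kcal/mol); this step's class, at -22.4 kcal/mol, belongs to the middle third; for related steps textbooks know this direction, the more downhill the earlier the saddle point, as the Hammond postulate.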